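Take the step as drawn: `COC/[CH:6]=[CH:3]\[CH2:4][SiH3:8]>>COC[C@H:6]([CH:3]=[CH2:4])[SiH3:8]`. Look at what sits on the reacting atoms. C4 is a methylene carbon, and it carries the silyl group, Si8 with its three hydrogens. C4 is joined to C3, and C3 is double-bonded to C6. C6 bears one hydrogen and a methoxymethyl group, so the two ends of this three-carbon unit are different: one holds silicon, the other holds the ether side chain.

As drawn, from left to right, this step is a 1,3-silyl shift of an allylsilane.

What has to change? Si8-C6 forms and Si8-C4 breaks. The drawing also moves the double bond: C3-C6 drops to a single bond, and C4-C3 rises to a double bond. C6 ends up bearing the silyl group, the methoxymethyl group, a hydrogen and a vinyl group.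

So you have several open questions. How long are the two bonds to silicon at the transition state? Where does that point lie between the two ends? And how high is it?

Begin with your yardsticks, the two ends of the path: Si8-C4 at 1.90 Å at the reactant end of the path and Si8-C6 at 1.91 Å at the product end of the path. What about the saddle point? The optimised structure has lengths of 2.33 Å for Si8-C6 and 2.33 Å for Si8-C4 at the transition state.

Now you need bond orders. The charges are IAO charges and the bond orders are of Wiberg's kind, in the IAO basis, at B3LYP-D3(BJ)/def2-SVP. The saddle point carries Si8-C6 with a bond order of 0.26 at the transition state and Si8-C4 with a bond order of 0.27. How far has each bond come? Si8-C6 has covered 27% of the way to its product bond order, and Si8-C4 has covered 73% of the way to its product bond order. Which one is further along? At the transition state, Si8-C4 is further along than Si8-C6. And the carbon chain between them? There you find C4-C3 with a bond order of 1.30 at the transition state and C3-C6 with a bond order of 1.27.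

Where does this place the saddle point? The two forming and breaking bonds have made 50% of their change in bond order on average, and the saddle point is central. Is there any intermediate stop along the way? In the calculation, the path runs in one stage.

How does charge shift on the way to the saddle point? Silicon goes from a charge of 0.64 e on Si8 at the reactant end of the path to a charge of 0.74 e on Si8 at the transition state. For the carbon that holds it at the start, compare a charge of -0.51 e on C4 at the reactant end of the path with a charge of -0.44 e on C4 at the transition state. For the carbon that receives it, compare a charge of -0.17 e on C6 at the reactant end of the path with a charge of -0.31 e on C6 at the transition state.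

That leaves the energy. For the numbers to come, what follows is electronic energy at ωB97M-V/def2-TZVP on geometries from B3LYP-D3(BJ)/def2-SVP in the gas phase wherever nothing else is named, with each barrier counted from the minimum at the reactant end of the path. How high is the climb? This step has a 48.7 kcal/mol barrier in electronic energy above the minimum at the reactant end of the path at ωB97M-V/def2-TZVP//B3LYP-D3(BJ)/def2-SVP in the gas phase.

And where does the step end? The calculation closes it with a reaction energy in electronic energy between the minima at the two ends of the path at ωB97M-V/def2-TZVP//B3LYP-D3(BJ)/def2-SVP in the gas phase that comes to 3.6 kcal/mol.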